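Exam question: trace the reaction of the azide `N#Cc1cccc(N=[N+]=[N-])c1` with the alkene `C=C(C#N)C#N` from the reactant end of the path to the product end, and state how high its barrier lies.

At the reactant end both molecules are intact, and the labelled reaction is `N#Cc1cccc([N:6]=[N+:1]=[N-:3])c1.N#C[C:8](C#N)=[CH2:5]>>N#Cc1cccc([N:6]2[N:1]=[N:3][C:8](C#N)(C#N)[CH2:5]2)c1`. In the azide, N6 is bonded to the benzene ring and to N1, and N1 is bonded to the terminal N3. N1 carries the formal positive charge and N3 the formal negative one. A cyano group on the same benzene ring takes no part in the drawn change. In the alkene, C5 is the methylene end with its two hydrogens, C8 bears the two cyano groups of that molecule, and C5-C8 is the double bond.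

Now the other side of the arrow. The product as drawn holds a five-membered ring, and the formal charges of the azide are gone. Read off the drawing, N6 is bonded to the benzene ring, to N1 and to C5, while C8 is bonded to N3, to C5 and to its two cyano groups. Two bonds form, N6-C5 and N3-C8, and C5-C8 and N1-N6 each drop to a single bond. N1-N3 is drawn double on both sides.

As drawn, from left to right, this step is a 1,3-dipolar cycloaddition of an azide to an alkene.

For all the numbers that come, the level is B3LYP-D3(BJ)/def2-SVP in the gas phase, the energies are given in electronic energy and a barrier is counted from the complex of the two partners, unless something else is named. As for the bonds, bond orders are Wiberg bond orders in the IAO basis and charges are IAO charges.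

Take the pairs N6 and C5, N3 and C8: once 24% of the stretch of the path in which the bonds change lies behind, the electronic energy at B3LYP-D3(BJ)/def2-SVP in the gas phase has come to 12.3 kcal/mol above the complex of the two partners; N6-C5 measures 2.22 Å (bond order 0.18), N3-C8 measures 2.63 Å (0.07).

Where does the transition state lie? The transition state is reached at 47% of the stretch of the path in which the bonds change.

How high is the barrier? The saddle point carries a barrier that comes to 17.6 kcal/mol in electronic energy above the complex of the two partners at B3LYP-D3(BJ)/def2-SVP in the gas phase. Beside it stands a barrier that comes to 20.8 kcal/mol in electronic energy above the complex of the two partners at ωB97M-V/def2-TZVP//B3LYP-D3(BJ)/def2-SVP in the gas phase.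

How far have the forming bonds come at the transition state? At the transition state the two forming bonds stand, on average, at 37% of their change in bond order; under 40% counts as early and over 60% as late, so it is early; the per cent of the stretch measures something else, the place on the way. Along the path the bonds change in one stage.

Then the same two pairs, N6 and C5, N3 and C8, once more: once 75% of the stretch of the path in which the bonds change lies behind, the electronic energy at B3LYP-D3(BJ)/def2-SVP in the gas phase has come to 6.4 kcal/mol above the complex of the two partners; N6-C5 measures 1.58 Å (bond order 0.85), N3-C8 measures 2.04 Å (0.56).

The point at 75% of that stretch is not the path's end: its energy stands 16.7 kcal/mol above the minimum at the product end of the path. The reaction comes with a -10.3 kcal/mol reaction energy in electronic energy between the minima at the two ends of the path at B3LYP-D3(BJ)/def2-SVP in the gas phase.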